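We begin at the reactant end of the path, with the two molecules as they stand on the left of this line: `CC[C:3]#[N+:7][S-:9].FC(F)(F)[C:5]#[CH:2]>>CC[c:3]1[n:7][s:9][cH:2][c:5]1C(F)(F)F`. As drawn, from left to right, this step is a 1,3-dipolar cycloaddition of a nitrile sulfide to an alkyne.

Let us read the left side slowly. The nitrile sulfide has a carbon, C3, that carries an ethyl group and is triple-bonded to N7, and N7 carries S9. N7 bears a positive formal charge and S9 a negative one. The alkyne has C5, which carries the trifluoromethyl group, triple-bonded to C2, which carries one hydrogen. At this end of the path C3 and C5 belong to different molecules, and so do S9 and C2.

Now the right side. The product as drawn holds a five-membered ring and no formal charges. Going round it we meet C3, N7, S9, C2 and C5, so the ring closes through two new bonds: C3-C5 forms and S9-C2 forms. The ethyl group stays on C3, the trifluoromethyl group stays on C5, and the hydrogen stays on C2. C3-N7 and C5-C2 are triple bonds on the left and ring bonds on the right.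

That leaves three things open. Where along the path does the transition state lie? How high is the barrier? And in how many stages does the path run?

Two conventions go on the board. What follows is electronic energy at B3LYP-D3(BJ)/def2-SVP in the gas phase wherever nothing else is named, with each barrier counted from the complex of the two partners. Bond orders are Wiberg bond orders in the IAO basis and charges are IAO charges.

The place to look is the pair of atoms at each new bond, C3 with C5 and S9 with C2. 2% into the stretch of the path in which the bonds change, the electronic energy at B3LYP-D3(BJ)/def2-SVP in the gas phase stands at 5.8 kcal/mol above the complex of the two partners; C3-C5 is 2.74 Å long (bond order 0.05), S9-C2 is 2.88 Å long (0.10).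

Now we turn to the top of the climb, and to our first question. The transition state lies at 26% of the stretch of the path in which the bonds change. Judged by how far the bond changes have come, the transition state is early.

How high is that top? The climb comes out as a barrier of 9.1 kcal/mol in electronic energy above the complex of the two partners at B3LYP-D3(BJ)/def2-SVP in the gas phase. Beside it stands a barrier of 11.8 kcal/mol in electronic energy above the complex of the two partners at ωB97M-V/def2-TZVP//B3LYP-D3(BJ)/def2-SVP in the gas phase.

And the number of stages? The path runs in one stage.

We go over to the far side of the saddle point and look at the same two pairs of atoms again, now as members of the ring. 99% into the stretch of the path in which the bonds change, the electronic energy at B3LYP-D3(BJ)/def2-SVP in the gas phase stands at 65.6 kcal/mol below the complex of the two partners; C3-C5 is 1.50 Å long (bond order 1.14), S9-C2 is 1.84 Å long (1.15). The point at 99% of that stretch is not the path's end: its energy stands 14.2 kcal/mol above the minimum at the product end of the path. The step has a reaction energy in electronic energy between the minima at the two ends of the path at B3LYP-D3(BJ)/def2-SVP in the gas phase that comes to -79.8 kcal/mol.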